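`O=[C:4]([NH2:8])[C@H:7]1CN1`

A ring of four reacting atoms, C7, C4, N8 and H8, stands at the saddle point of the step `O=[C:4]([NH2:8])[C@H:7]1CN1>>C1N[CH2:7]1.O=[C:4]=[NH:8]`. The class of this step gathers steps that start from one molecule, drawn from two public data sets and recomputed at one level, in each of which, as here, a carbon-hydrogen bond forms, a carbon-carbon bond breaks, a hydrogen-nitrogen bond breaks and a carbon-nitrogen single bond becomes a double bond. Membership goes by the changing bonds and by which of them share an atom, not by what else the molecule bears; the largest member has 9 non-hydrogen atoms. The reactant is a single molecule, an aziridine with a primary carboxamide group on one ring carbon. Its three-membered ring consists of the stereocentre C7, a methylene carbon and a ring nitrogen that bears one hydrogen. C7 carries one hydrogen, the ring methylene carbon, the ring nitrogen and the carbonyl carbon C4. C4 is bonded to C7, to the carbonyl oxygen and to the amide nitrogen N8. N8 bears two hydrogens, and H8 is one of them. The C4-C7 bond, the link between the carboxamide group and the ring, breaks. The N8-H8 bond breaks and the C7-H8 bond forms, so H8 takes the place of C4 on C7. The N8-C4 bond rises to a double bond. Two molecules result. One is aziridine, in which C7 is now a methylene carbon with the former H8 as its new hydrogen. The other is isocyanic acid, in which C4 bears double bonds to oxygen and to N8, and N8 now bears one hydrogen. Both barriers count from the minimum at the reactant end of the path, at B3LYP-D3(BJ)/def2-SVP, with geometries and harmonic frequencies of that level, as an ideal gas at 298.15 K and 1 atm; in this class one molecule passes through the saddle point. Zero-point energy, thermal enthalpy and entropy all change on the way up; the first two changes, and minus the temperature times the third, make the electronic barrier a free energy of activation. In electronic energy the barrier is 87.5 kcal/mol, in free energy 81.3 kcal/mol: this step's correction comes to -6.2 kcal/mol. A lone molecule gives up neither its translation nor much of its rotation on the way up, so the entropy term stays small: -0.8 kcal/mol. -5.2 kcal/mol is the median correction over 163 of the class's steps, and -7.4 kcal/mol to -3.5 kcal/mol holds four in five of them; the step told here lies inside that range. A margin of 2.2 kcal/mol around the electronic barrier less 5.2 kcal/mol took in at least four in five of these steps: keep it for a further step. Tried on this step: 87.5 kcal/mol with 5.2 kcal/mol taken off comes to 82.3 kcal/mol; the calculation gives 81.3 kcal/mol: 1.0 kcal/mol off, inside the margin.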